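The question asks how high the barrier of this step is, and which kind of energy and which starting point that height depends on.

In `COC(=O)C[N+:2](=[CH2:9])[O-:3].C[C:6](C(F)(F)F)=[CH2:1]>>COC(=O)C[N:2]1[CH2:9][CH2:1][C@@:6](C)(C(F)(F)F)[O:3]1`, N2 carries a positive formal charge and the methylene group that bears the ester group; it is bonded to O3, which carries the negative charge, and doubly to C9, a bare methylene end. C6 carries a methyl group and a trifluoromethyl group and is doubly bonded to C1, the other bare methylene end.

As drawn, from left to right, this step is a 1,3-dipolar cycloaddition of a nitrone to an alkene.

Two new bonds form, C9-C1 and O3-C6, and the product holds a five-membered ring of N2, C9, C1, C6 and O3. C9-N2 drops to a single bond, and C1-C6 drops to a single bond.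

The forecaster reasoned that the trifluoromethyl group would make C6 electron-poor and the step easier than with a plain alkene. It reasoned that the new bond at the substituted C6 would take back part of that gain. For the reaction energy, the forecaster reasoned that two pi bonds would become two sigma bonds in a ring of small cost, and that the quaternary carbon and the remaining weak nitrogen-oxygen bond would temper the release.

To answer with numbers, what follows is electronic energy at ωB97M-V/def2-TZVP on geometries from B3LYP-D3(BJ)/def2-SVP in the gas phase, with each barrier counted from the separated molecules, wherever nothing else is named. For this saddle point the calculation gives a barrier of 8.0 kcal/mol in electronic energy above the separated molecules at ωB97M-V/def2-TZVP//B3LYP-D3(BJ)/def2-SVP in the gas phase. Regarding that height, the blind forecast of 13.5 kcal/mol for the barrier in electronic energy above the separated molecules at ωB97M-V/def2-TZVP//B3LYP-D3(BJ)/def2-SVP in the gas phase came out 5.5 kcal/mol too high.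

Next comes the ladder of energy kinds, starting from that bare electronic value. With the zero-point term the step has a barrier of 9.4 kcal/mol in electronic energy with zero-point energy above the separated molecules at ωB97M-V/def2-TZVP//B3LYP-D3(BJ)/def2-SVP in the gas phase. The enthalpy of activation is the enthalpy difference between the transition state and the starting molecules: electronic energy plus zero-point and thermal energy plus the pressure-volume term. For this step the saddle point shows a barrier of 8.7 kcal/mol in enthalpy above the separated molecules at ωB97M-V/def2-TZVP//B3LYP-D3(BJ)/def2-SVP in the gas phase. Free energy is the next kind, and here the step has a barrier of 23.6 kcal/mol in free energy (harmonic, 1 atm) above the separated molecules at ωB97M-V/def2-TZVP//B3LYP-D3(BJ)/def2-SVP in the gas phase. Treating the low modes after Grimme leaves a barrier of 23.8 kcal/mol in free energy (low modes after Grimme, 1 atm) above the separated molecules at ωB97M-V/def2-TZVP//B3LYP-D3(BJ)/def2-SVP in the gas phase. The molar standard state then gives a barrier of 21.9 kcal/mol in free energy (low modes after Grimme, 1 M) above the separated molecules at ωB97M-V/def2-TZVP//B3LYP-D3(BJ)/def2-SVP in the gas phase.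

All of these heights start from the separated molecules. The two partners also meet in a complex at the reactant end of the path, a minimum of its own and a second starting point. That complex as zero gives a barrier of 13.6 kcal/mol in electronic energy above the complex of the two partners at ωB97M-V/def2-TZVP//B3LYP-D3(BJ)/def2-SVP in the gas phase. The same zero also gives a barrier of 16.0 kcal/mol in free energy (low modes after Grimme, 1 M) above the complex of the two partners at ωB97M-V/def2-TZVP//B3LYP-D3(BJ)/def2-SVP in the gas phase.

Last comes where the step leads. The path ends with a -33.1 kcal/mol reaction energy in electronic energy between the minima at the two ends of the path at ωB97M-V/def2-TZVP//B3LYP-D3(BJ)/def2-SVP in the gas phase. The geometry level shows a -28.2 kcal/mol reaction energy in electronic energy between the minima at the two ends of the path at B3LYP-D3(BJ)/def2-SVP in the gas phase. The two sides show a -38.6 kcal/mol reaction energy in electronic energy between the separate, relaxed molecules of the two sides at ωB97M-V/def2-TZVP//B3LYP-D3(BJ)/def2-SVP in the gas phase. The blind forecast of -34.0 kcal/mol for the reaction energy in electronic energy between the separate, relaxed molecules of the two sides at ωB97M-V/def2-TZVP//B3LYP-D3(BJ)/def2-SVP in the gas phase came out 4.6 kcal/mol too high.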